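How can I work out what happens in this step from the drawing alone?

Take the drawing slowly: `c1cc(C(N(Cc2ccccc2)[C:9]([O:7][C:6](C)([CH3:3])C)=[O:8])(c2ccccc2)c2ccccc2)ccc1>>[C:6](C)(C)=[CH2:3].c1ccc(C(c2ccccc2)(c2ccccc2)N(Cc2ccccc2)[C:9]([OH:8])=[O:7])cc1`. On the left, C6 is the central carbon of a tert-butyl group, and C3 is one of its three methyl carbons, with H3 among the hydrogens on C3. O7 links C6 to the carbonyl carbon C9, and O8 is the oxygen double-bonded to C9. C9 also bears a nitrogen, and that nitrogen carries a benzyl group and a triphenylmethyl group.

In kind, the step is a loss of isobutene from a tert-butyl carbamate.

Now compare the two sides. O8-H3 forms, while C6-O7 and C3-H3 break. C9-O8 becomes single, and O7-C9 and C6-C3 each rise to a double bond.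

What would you predict from this alone? From the structures one would expect a tight ion pair at the saddle point, a tert-butyl cation beside a carbamate anion. The forecaster expected C6-O7 to stretch well ahead of the hydrogen transfer, since C6 would carry positive charge easily. It reasoned that H3 would be in flight at the transition state, somewhat closer to C3 than to O8. The forecaster expected the nitrogen lone pair to make O8 more basic and to lower the barrier slightly. The forecaster reasoned that charge separation would get no help in the gas phase and that the barrier would stay high.

So let us look at the geometries, beginning with the reactant, which has C6-O7 at 1.46 Å at the path's reactant end and C3-H3 at 1.09 Å at the path's start. The saddle point has 1.38 Å for O8-H3 and 2.14 Å for C6-O7 and 1.26 Å for C3-H3. The product shows O8-H3 at 0.98 Å at the product end.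

For the bond to oxygen, the blind forecast of 1.40 Å for O8-H3 at the saddle proved 0.02 Å too long. The guess of 1.27 Å for C3-H3 proved 0.01 Å too long.

Bond orders give a second view of the same structure. GFN2-xTB gave the Wiberg bond orders. The hydrogen's two partners and the breaking carbon-oxygen bond appear with an O8-H3 bond order of 0.29 at the saddle point, a C3-H3 bond order of 0.54 and a C6-O7 bond order of 0.24. Around the carbamate carbon and the alkene carbons, the saddle point has a C9-O8 bond order of 1.34, an O7-C9 bond order of 1.40 and a C6-C3 bond order of 1.36.

That leaves your question of energy. The energies and geometries come from a neural network potential, OrbMol v2. The potential was trained to match ωB97M-V/def2-TZVPD. The electronic energies were corrected by a small network taught on like steps at the potential's target DFT level. For the numbers below, gas-phase electronic energy is meant, measured from the minimum on the reactant side. This step needs a barrier of 42.1 kcal/mol. The blind guess of 38.0 kcal/mol for the barrier proved 4.1 kcal/mol too low. For the step as a whole, the computation yields an energy of reaction of 10.5 kcal/mol between the two end minima, the products staying together as one complex. One initial conformer underlies the barrier. Zero-point energy is left out of the electronic energies, while a hydrogen moves in this step.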